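In `[CH:6]#[N+:3][CH2-:2].CC[C:4]1=[CH:5]CCCC1>>CC[C@@:4]12CCCC[C@@H:5]1[CH2:2][N:3]=[CH:6]2`, the alkene carbon C4 carries the ethyl group and C5 carries one hydrogen, with both atoms in the ring. The dipole has a methylene end at C2 with the formal negative charge, the formal positive charge on N3, and one hydrogen on C6, which is triply bonded to N3. Two bonds form, C6-C4 and C2-C5, and C4-C5 drops to a single bond. C4 becomes a quaternary carbon. N3 and C6, triply bonded in the dipole, are doubly bonded in the product. As drawn, from left to right, this step is a 1,3-dipolar cycloaddition of a nitrile ylide to an alkene.

The forecaster reasoned that the small gap between the frontier orbitals of the dipole and the alkene should favour addition. The forecaster argued that turning a trisubstituted carbon into a quaternary one should work against that. The forecaster expected the bending of the dipole to cost conjugation as well. The forecaster concluded that a real barrier should remain. For the reaction energy, the forecaster reasoned that two strong sigma bonds would replace one alkene pi bond and one weak ylide pi interaction. It expected the triple bond to relax to a double bond as well. The forecaster thought this exchange should be favourable. It expected the fused bicycle and the quaternary carbon to temper that gain.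

Throughout, what follows is electronic energy at ωB97M-V/def2-TZVP on geometries from B3LYP-D3(BJ)/def2-SVP in the gas phase, with each barrier counted from the separated molecules, wherever nothing else is named. The climb to the saddle point comes to a 14.0 kcal/mol barrier at ωB97M-V/def2-TZVP//B3LYP-D3(BJ)/def2-SVP in the gas phase, in electronic energy, above the separated molecules. On the barrier, the blind forecast of 11.0 kcal/mol for the barrier in electronic energy above the separated molecules at ωB97M-V/def2-TZVP//B3LYP-D3(BJ)/def2-SVP in the gas phase was 3.0 kcal/mol too low.

The same saddle point can be quoted in other kinds of energy. Counting zero-point vibration yields a 15.3 kcal/mol barrier at ωB97M-V/def2-TZVP//B3LYP-D3(BJ)/def2-SVP in the gas phase, in electronic energy with zero-point energy, above the separated molecules. Enthalpy gives a 14.7 kcal/mol barrier at ωB97M-V/def2-TZVP//B3LYP-D3(BJ)/def2-SVP in the gas phase, in enthalpy, above the separated molecules. Free energy opens the next comparison with a 27.4 kcal/mol barrier at ωB97M-V/def2-TZVP//B3LYP-D3(BJ)/def2-SVP in the gas phase, in free energy (harmonic, 1 atm), above the separated molecules. A different treatment of the low modes brings a 27.5 kcal/mol barrier at ωB97M-V/def2-TZVP//B3LYP-D3(BJ)/def2-SVP in the gas phase, in free energy (low modes after Grimme, 1 atm), above the separated molecules. The standard state of a free energy names the reference concentration of each species, a gas pressure in the one case and a molarity of dissolved solute in the other. The molar reference yields a 25.5 kcal/mol barrier at ωB97M-V/def2-TZVP//B3LYP-D3(BJ)/def2-SVP in the gas phase, in free energy (harmonic, 1 M), above the separated molecules. The same reference with the other treatment of the low modes yields a 25.6 kcal/mol barrier at ωB97M-V/def2-TZVP//B3LYP-D3(BJ)/def2-SVP in the gas phase, in free energy (low modes after Grimme, 1 M), above the separated molecules.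

The functional and basis set can be varied while the geometries stay fixed. One set of structures, the saddle point and the minima on both sides as optimised at B3LYP-D3(BJ)/def2-SVP, gives a barrier in electronic energy above the separated molecules in the gas phase of 11.0 kcal/mol at B3LYP-D3(BJ)/def2-SVP, 10.6 kcal/mol at PBE0-D3(BJ)/def2-SVP, 15.6 kcal/mol at ωB97X-D/def2-TZVP and 14.0 kcal/mol at ωB97M-V/def2-TZVP. Two comparisons start from the level of the geometries. First, in electronic energy in the gas phase, the change from B3LYP-D3(BJ)/def2-SVP to PBE0-D3(BJ)/def2-SVP//B3LYP-D3(BJ)/def2-SVP moves the barrier, counted from the separated molecules, by 0.4 kcal/mol: the two values count as about the same. Second, in electronic energy in the gas phase, the change from B3LYP-D3(BJ)/def2-SVP to ωB97X-D/def2-TZVP//B3LYP-D3(BJ)/def2-SVP raises the barrier, counted from the separated molecules, by 4.6 kcal/mol.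

Solvent enters last, through continuum models. Going from the gas phase to a conductor-like polarizable continuum model of acetonitrile at B3LYP-D3(BJ)/def2-SVP, in electronic energy, raises the barrier, counted from the separated molecules, by 2.5 kcal/mol. With the other model, going from the gas phase to the SMD (solvation model based on density) continuum model of acetonitrile at B3LYP-D3(BJ)/def2-SVP, in electronic energy, raises the barrier, counted from the separated molecules, by 2.6 kcal/mol. The second solvent comes next, and going from the gas phase to a conductor-like polarizable continuum model of toluene at B3LYP-D3(BJ)/def2-SVP, in electronic energy, raises the barrier, counted from the separated molecules, by 1.4 kcal/mol. With its other model, going from the gas phase to the SMD (solvation model based on density) continuum model of toluene at B3LYP-D3(BJ)/def2-SVP, in electronic energy, raises the barrier, counted from the separated molecules, by 1.7 kcal/mol.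

The step leads on to the product. The path ends on a reaction energy of -67.3 kcal/mol at ωB97M-V/def2-TZVP//B3LYP-D3(BJ)/def2-SVP in the gas phase, in electronic energy, between the minima at the two ends of the path. The same path shows a reaction energy of -59.3 kcal/mol at B3LYP-D3(BJ)/def2-SVP in the gas phase, in electronic energy, between the minima at the two ends of the path. The separated molecules show a reaction energy of -72.2 kcal/mol at ωB97M-V/def2-TZVP//B3LYP-D3(BJ)/def2-SVP in the gas phase, in electronic energy, between the separate, relaxed molecules of the two sides. Concerning the reaction energy, the blind forecast of -52.0 kcal/mol for the reaction energy in electronic energy between the separate, relaxed molecules of the two sides at ωB97M-V/def2-TZVP//B3LYP-D3(BJ)/def2-SVP in the gas phase was 20.2 kcal/mol too high.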